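Where on the path from two open molecules to one ring does the saddle point stand? I start with the drawing: `C[N-:2][N+:4]#[C:8]c1ccc(C#N)cc1.CS(=O)(=O)[C:5]#[N:9]>>CS(=O)(=O)[c:5]1[n:2](C)[n:4][c:8](-c2ccc(C#N)cc2)[n:9]1`. Partner A is `C[N-:2][N+:4]#[C:8]c1ccc(C#N)cc1`, which bears N2, N4 and C8, and partner B is `CS(=O)(=O)[C:5]#[N:9]`, which bears C5 and N9. As drawn, from left to right, this step is a 1,3-dipolar cycloaddition of a nitrile imine to a cyano group.

I read the labels. Two bonds must form, C8-N9 and N2-C5. N2 carries the methyl group and the negative formal charge. N4 carries the positive formal charge and links N2 to C8. C8 carries a benzene ring that bears a cyano group. C5 carries the methylsulfonyl group. C8-N4 and N9-C5 are drawn triple on the left. Both stay in the ring. The ring in the product has five members, three of them nitrogen. So N2 and C8 are the two ends that must reach across to C5 and N9.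

How long are the new contacts at the saddle point? The optimised structure has 2.47 Å for C8-N9 and 2.12 Å for N2-C5 at the transition state. Now bond orders. By bond order is meant the Wiberg bond order in the IAO basis, by charge the IAO charge, at B3LYP-D3(BJ)/def2-SVP. At the saddle point I read a bond order of 0.15 for C8-N9 at the transition state and a bond order of 0.26 for N2-C5. And the two triple bonds? I find a bond order of 2.13 for C8-N4 and a bond order of 2.64 for N9-C5.

How far along is that for the new bonds? C8-N9 stands at 10% of its change in bond order, and N2-C5 stands at 18% of its change in bond order. The two forming bonds have made 14% of their change in bond order on average. Where does that put the saddle point? The saddle point is early.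

Which partner gives up charge? Partner A has given up 0.20 e of charge at the transition state, and partner B has taken up 0.20 e of charge at the transition state. I check two atoms, one on each side. N2 shows a charge of -0.28 e on N2 at the reactant end of the path and a charge of -0.20 e on N2 at the transition state. N9 shows a charge of -0.21 e on N9 at the reactant end of the path and a charge of -0.29 e on N9 at the transition state.

Now the shape of the path. Along the path the bonds change in one stage. How high is the climb? The level is ωB97M-V/def2-TZVP//B3LYP-D3(BJ)/def2-SVP in the gas phase, the energies are given in free energy (harmonic, 1 M) and a barrier is counted from the complex of the two partners, unless something else is named. The calculation gives a barrier of 6.7 kcal/mol at ωB97M-V/def2-TZVP//B3LYP-D3(BJ)/def2-SVP in the gas phase, in free energy (harmonic, 1 M), above the complex of the two partners. Where does the step end? It ends with a -85.3 kcal/mol reaction energy at ωB97M-V/def2-TZVP//B3LYP-D3(BJ)/def2-SVP in the gas phase, in free energy (harmonic, 1 M), between the minima at the two ends of the path.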